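Let us put on the board what the forecaster could see: the two drawn structures, `C[CH:8]1[NH:4][N:9]=[CH:6]O1` on the left and `C[C-]1[NH+]=NCO1` on the right, the list of bonds that change, and the method. What it could not see is any number.

We read the drawing ourselves. The reactant is a five-membered ring. C8 carries a methyl group and H8, and it is bonded to the ring oxygen and to N4. C6 sits on the other side of that oxygen and is drawn with a double bond to N9. In the step C8-H8 breaks and C6-H8 forms. C8 and C6 are not bonded to each other; the oxygen bridges them. In the product as drawn, C8 bears a negative formal charge and N4 a positive one.

Now the forecast. The forecaster reasoned that H8 would have to cross a four-membered arrangement with poor orbital overlap, and that such a transfer should be costly in itself. It reasoned further that a product with separated charges would be heavily disfavoured in a medium that offers it no support. The forecaster thought that the methyl group would do nothing for the negative carbon, and, mistakenly, that the neighbouring oxygen and the positive nitrogen would offer it only slight relief (the product is in fact an azomethine imine, in which the negative charge is strongly delocalised onto N9). From this it expected a very high barrier. The forecaster concluded that the transition state should be late, with the new bond to C6 expected to be already fairly short and the old bond to C8 expected to be considerably stretched.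

We turn to the calculation, geometry to begin with. At the saddle point the reacting atoms form a ring of four atoms, and the mode that carries H8 across has a single imaginary frequency of 1425i cm-1. The hydrogen starts from a C8-H8 distance of 1.12 Å at the reactant end of the path. On the side of the carbon it is approaching, the optimised structure has a C6-H8 distance of 1.48 Å at the transition state; the forecast of 1.32 Å for C6-H8 was 0.16 Å too short. On the side it is leaving we find a C8-H8 distance of 1.62 Å, and the forecast of 1.48 Å for C8-H8 was 0.14 Å too short, which counts as a hit.

Next we ask how far the bonding has come. A word on definitions: bond orders are Wiberg bond orders in the IAO basis and charges are IAO charges, at B3LYP-D3(BJ)/def2-SVP. In these terms C6-H8 stands at 52% of its change in bond order at the transition state, and C8-H8 stands at 59% of its change in bond order. On average the two forming and breaking bonds stand at 55% of their change in bond order. As to where that places the saddle point, the blind forecast that the transition state would be late does not hold: the transition state is central.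

That leaves the height of the climb. For the convention, energies are given in electronic energy at ωB97M-V/def2-TZVP//B3LYP-D3(BJ)/def2-SVP in the gas phase, unless something else is named, and a barrier is counted from the minimum at the reactant end of the path. The product end lies at a reaction energy in electronic energy between the minima at the two ends of the path at ωB97M-V/def2-TZVP//B3LYP-D3(BJ)/def2-SVP in the gas phase that comes to 30.9 kcal/mol. For the transfer of H8 the computed path has a barrier of 63.1 kcal/mol in electronic energy above the minimum at the reactant end of the path at ωB97M-V/def2-TZVP//B3LYP-D3(BJ)/def2-SVP in the gas phase. The blind forecast of 85.0 kcal/mol for the barrier in electronic energy above the minimum at the reactant end of the path at ωB97M-V/def2-TZVP//B3LYP-D3(BJ)/def2-SVP in the gas phase was 21.9 kcal/mol too high.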